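Same two starting structures on all four paths: the dipole `C=C/[CH:9]=[N+:2](/C)[CH2-:3]` and the alkene `C/[CH:1]=[CH:4]\CO`. The dipole has the vinyl group on C9, the methyl group on N2 in the middle, and C3 as its methylene end. The alkene has the methyl group on C1 and the hydroxymethyl group on C4, the two cis across the C1-C4 double bond.

What differs is how they meet. Two bonds form on each path, and there are two ways to pair them up. Path 1 and path 2 make C9-C1 and C3-C4. Path 3 and path 4 make C9-C4 and C3-C1. Each pairing then comes under two names, with methyl as the reference group: path 1 and path 3 are endo, path 4 and path 2 are exo. On all four paths C1-C4 and C9-N2 drop to single bonds. Path 1 ends in `C=C[C@H:9]1[C@H:1](C)[C@H:4](CO)[CH2:3][N:2]1C`, path 3 in `C=C[C@@H:9]1[C@@H:4](CO)[C@@H:1](C)[CH2:3][N:2]1C`, path 4 in `C=C[C@H:9]1[C@@H:4](CO)[C@@H:1](C)[CH2:3][N:2]1C` and path 2 in `C=C[C@H:9]1[C@@H:1](C)[C@@H:4](CO)[CH2:3][N:2]1C`. Each product has a five-membered ring holding C9, N2, C3, C1 and C4. Note to self: the path numbers say nothing about the pairing, keep pairing and name in view.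

Open questions. Which combination of pairing and name has which barrier? How far apart do the two new bonds stand at each transition state? And how do the four products compare in energy?

Now the saddle points, one at a time. Starting with the endo path of the pairing C9-C1 and C3-C4, C3-C4 at the transition state of path 1, 2.32 Å, is shorter than C9-C1, 2.48 Å. Turning to the endo path of the other pairing, C9-C4 at the transition state of path 3, 2.54 Å, is longer than C3-C1, 2.27 Å. The exo path of that same pairing has its own distances: C9-C4 at the transition state of path 4, 2.61 Å, is longer than C3-C1, 2.26 Å. Back on the pairing of path 1, the exo path gives this geometry: C3-C4 at the transition state of path 2, 2.32 Å, is shorter than C9-C1, 2.53 Å.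

Now the energies. Here the level is ωB97M-V/def2-TZVP//B3LYP-D3(BJ)/def2-SVP in the gas phase, energies are told in electronic energy and a barrier is measured from the separated molecules, save where something else is named. Setting the four side by side, in rising order of the barrier in electronic energy above the separated molecules at ωB97M-V/def2-TZVP//B3LYP-D3(BJ)/def2-SVP in the gas phase: path 4, -0.5 kcal/mol; path 2, 1.2 kcal/mol, and path 1, 1.7 kcal/mol, and path 3, 2.0 kcal/mol, about the same. Across the paths the calculation shows a range of 2.5 kcal/mol between the lowest and the highest value of the barrier in electronic energy above the separated molecules at ωB97M-V/def2-TZVP//B3LYP-D3(BJ)/def2-SVP in the gas phase in the series.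

For the verdict between the two exo paths, path 4 is favoured over path 2, of the paths computed. The gap between them: the barrier in electronic energy above the separated molecules at ωB97M-V/def2-TZVP//B3LYP-D3(BJ)/def2-SVP in the gas phase of path 2 lies 1.7 kcal/mol above that of path 4. Against the endo path of the pairing C9-C4 and C3-C1, the barrier in electronic energy above the separated molecules at ωB97M-V/def2-TZVP//B3LYP-D3(BJ)/def2-SVP in the gas phase of path 3 lies 2.5 kcal/mol above that of path 4. Against the remaining endo path, the barrier in electronic energy above the separated molecules at ωB97M-V/def2-TZVP//B3LYP-D3(BJ)/def2-SVP in the gas phase of path 4 lies 2.2 kcal/mol below that of path 1.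

Next, what tells the transition states apart. Terms for this part: by bond order is meant the Wiberg bond order in the IAO basis, by charge the IAO charge, at B3LYP-D3(BJ)/def2-SVP. How far along are they on the whole? In the calculation, the transition state is early in all four paths. Taking the new bonds of one path, at the transition state of path 1, C3-C4 and C9-C1 are about equally far along. For charge, look at C3, the methylene end, on the two exo paths: path 4 has a charge of -0.24 e on C3 at the transition state of path 4, and path 2 has a charge of -0.28 e on C3 at the transition state of path 2.

Now the products. In rising order of the reaction energy in electronic energy between the separate, relaxed molecules of the two sides at ωB97M-V/def2-TZVP//B3LYP-D3(BJ)/def2-SVP in the gas phase: path 2, -73.1 kcal/mol, and path 4, -73.1 kcal/mol, about the same; path 3, -71.7 kcal/mol; path 1, -69.9 kcal/mol.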